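Question: in `C[C:8]1=[C:5](c2cccc(Cl)c2)[N:7](C)[C:6](=[O:2])[C:1]1=O>>C[C:8](/[C:5](c1cccc(Cl)c1)=[N:7]/C)=[C:1]=O.[C-:6]#[O+:2]`, which bonds change between the labelled atoms, and what barrier does the step have?

In the reactant `C[C:8]1=[C:5](c2cccc(Cl)c2)[N:7](C)[C:6](=[O:2])[C:1]1=O`, a methyl group sits on N7, another methyl group on C8 and a meta-chlorophenyl group on C5, while C6 bears the carbonyl oxygen O2 and its ring neighbour C1 bears a second carbonyl oxygen, one without a label. The ring has five members, four carbons and one nitrogen. The step drawn here, read from left to right, is a loss of carbon monoxide from a pyrrole-2,3-dione to an imidoylketene.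

Going round the ring, N7 is joined to C5 and to C6, C6 to C1, C1 to C8, and C8 to C5 by the ring's one carbon-carbon double bond. C6 stands between N7 and C1 and is the atom that leaves, with O2 on it. Two bonds break: N7-C6 breaks and C6-C1 breaks, and the ring is open. One product is carbon monoxide, `[C-:6]#[O+:2]`, where C6-O2 rises to a triple bond, with the formal negative charge on C6 and the formal positive charge on O2. The other product is `C/[N:7]=[C:5](/[C:8](C)=[C:1]=O)c1cccc(Cl)c1`. In it N7-C5 rises to a double bond, an imine whose nitrogen N7 still bears its methyl group. C1-C8 rises to a double bond, and C1, now free of C6, stands between C8 and its oxygen with a double bond to each: this is the ketene end. C8-C5 drops to a single bond, and C8 bears its methyl group, C5 its meta-chlorophenyl group.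

Counted from the reactant at its lowest located minimum: electronic energies, gas phase, geometries from B3LYP-D3(BJ)/def2-SVP throughout. At M06-2X/def2-TZVP this step's barrier is 47.8 kcal/mol, at ωB97M-V/def2-TZVP 47.6 kcal/mol: a move by -0.2 kcal/mol. Of its class 176 steps are computed alike: for them that move has a median of +0.1 kcal/mol, and eight of ten lie between -0.3 kcal/mol and +0.5 kcal/mol: this step lies inside that span. Between M06-2X/def2-TZVP and ωB97M-V/def2-TZVP the class's median move is small, +0.1 kcal/mol: on a next step of this class computed alike it is the allowance that counts: 0.4 kcal/mol around the barrier at M06-2X/def2-TZVP with the median added, as in eight of ten or more of these steps. On this step itself 47.8 kcal/mol with the median added gives 47.9 kcal/mol, 0.3 kcal/mol from the 47.6 kcal/mol at ωB97M-V/def2-TZVP: within that allowance; with nothing added the two barriers lie 0.2 kcal/mol apart; this step is one of the 176 steps counted.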